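`CO/[CH:8]=[CH:2]/[CH2:3][B:6]1OCCO1`

Notes to self on this step. On the left, C8 carries a methoxy group and a double bond to C2, and C3 is a methylene carbon holding B6, the boron of a five-membered ring with two oxygens. On the right, C8 holds the methoxy group, B6 and a hydrogen, and C3 is the terminal carbon of a vinyl group. The reaction as drawn: `CO/[CH:8]=[CH:2]/[CH2:3][B:6]1OCCO1>>CO[C@@H:8]([CH:2]=[CH2:3])[B:6]1OCCO1`. So B6-C8 forms and B6-C3 breaks, while C2-C8 drops to a single bond and C3-C2 rises to a double bond. As drawn, from left to right, this step is a 1,3-borotropic shift of an allylboron compound.

From the structures one would expect the empty orbital on boron to engage the alkene as B6-C3 is released. The forecaster pictured one saddle on the path, with no intermediate or shoulder. The forecaster reasoned that the breaking of B6-C3 and the forming of B6-C8 would run in concert with neither one leading. The forecaster argued that the two ring oxygens would donate into boron and weaken its interaction with the alkene. It reasoned that this dampened acidity would raise the barrier. The conjugation of the methoxy group with the alkene would be lost in the step, and the forecaster judged that this loss would make the step uphill. The forecaster thought that the same loss would push the barrier up as well. The forecaster inferred a late transition state from that uphill balance.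

Convention for the numbers: the level is B3LYP-D3(BJ)/def2-SVP in the gas phase and the energies are given in electronic energy, unless something else is named; a barrier is counted from the minimum at the reactant end of the path. The bond orders are of Wiberg's kind, in the IAO basis.

The atoms to watch are B6, C8 and C3. 3% into the stretch of the path in which the bonds change, the electronic energy at B3LYP-D3(BJ)/def2-SVP in the gas phase stands at 21.7 kcal/mol above the minimum at the reactant end of the path; B6-C8 is 2.43 Å long (bond order 0.10), B6-C3 is 1.56 Å long (0.93).

Where does the transition state lie? The transition state comes at 49% of the stretch of the path in which the bonds change. And the two boron contacts at that spot? 49% into the stretch of the path in which the bonds change, the electronic energy at B3LYP-D3(BJ)/def2-SVP in the gas phase stands at 49.6 kcal/mol above the minimum at the reactant end of the path; B6-C8 is 1.78 Å long (bond order 0.55), B6-C3 is 1.93 Å long (0.45).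

How high is the climb? The calculation gives a 48.8 kcal/mol barrier in electronic energy above the minimum at the reactant end of the path at ωB97M-V/def2-TZVP//B3LYP-D3(BJ)/def2-SVP in the gas phase. On the path itself the figure is a 49.6 kcal/mol barrier in electronic energy above the minimum at the reactant end of the path at B3LYP-D3(BJ)/def2-SVP in the gas phase. The blind forecast of 28.0 kcal/mol for the barrier in electronic energy above the minimum at the reactant end of the path at B3LYP-D3(BJ)/def2-SVP in the gas phase was 21.6 kcal/mol too low.

As for the position of the saddle, the blind forecast that the transition state would be late does not hold: the two forming and breaking bonds have made 55% of their change in bond order at the transition state, on average: by that measure (under 40% early, over 60% late) it is central; where it lies on the way, in per cent of the stretch, is another measure.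

How do B6-C8 and B6-C3 stand against each other at the saddle? B6-C8 and B6-C3 are about equally far along at the transition state. Taking the two bonds separately, B6-C8 reaches half of its change at 45% of the stretch of the path in which the bonds change, and B6-C3 reaches half of its change at 48% of that stretch. On the sequence of the two bonds, the blind forecast that the two bonds would change together along the path is left without a verdict here. Regarding the shape of the path, the forecast that the path would run in one stage holds: along the path the bonds change in one stage.

Now back to B6, C8 and C3. 99% into the stretch of the path in which the bonds change, the electronic energy at B3LYP-D3(BJ)/def2-SVP in the gas phase stands at 23.5 kcal/mol above the minimum at the reactant end of the path; B6-C8 is 1.57 Å long (bond order 0.91), B6-C3 is 2.66 Å long (0.06).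

Careful: at 99% of that stretch the path is not yet at its end: the energy there lies 12.7 kcal/mol above the minimum at the product end of the path. The calculation gives a reaction energy of 10.8 kcal/mol in electronic energy between the minima at the two ends of the path at B3LYP-D3(BJ)/def2-SVP in the gas phase.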